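The forecaster could see the structures, the bonds that change, the level and the medium; it could see no number of the calculation. The reaction as drawn is `O=C[C:2]1=[CH:4][CH:3]=[CH:6][C@H:7]1[SiH3:9]>>O=C[C@:2]1([SiH3:9])[CH:4]=[CH:3][CH:6]=[CH:7]1`.

The step drawn here, read from left to right, is a [1,5]-sigmatropic shift of a silyl group around a cyclopentadiene ring.

The reactant is a five-membered carbon ring with two double bonds, and a formyl group stands on one of the double-bond carbons. C7 is the saturated ring carbon and bears Si9 and one hydrogen. C2, its neighbour, bears the formyl group. Si9-C2 forms and Si9-C7 breaks. C7-C6 rises to a double bond, C4-C3 rises to a double bond, C2-C4 drops to a single bond and C3-C6 drops to a single bond. In the product C2 is a saturated, quaternary carbon that holds both the silyl group and the formyl group, and C7 has become a double-bond carbon that keeps its hydrogen.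

The forecaster pictured the silicon bridged over the C7-C2 edge and bound to both carbons at once. It reasoned that the five ring carbons would carry delocalized character at that point. The forecaster argued that the formyl group would be conjugated with the ring double bonds in the reactant. It reasoned that this conjugation would be cut off in the product, so the product should be less stable and the step should run uphill. The forecaster thought the carbonyl should help carry negative charge on the ring carbons in the bridged structure, which would partly offset the lost conjugation. It expected a barrier above that of the same shift in a ring without the formyl group. The forecaster inferred a late transition state from the uphill step. It expected the forming Si9-C2 to be somewhat shorter than the breaking Si9-C7, with both long against a normal silicon-carbon bond.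

Now the energies. The level is PBE0-D3(BJ)/def2-TZVP//B3LYP-D3(BJ)/def2-SVP in the gas phase and the energies are given in free energy (harmonic, 1 M), unless something else is named; a barrier is counted from the minimum at the reactant end of the path.

For the shift itself the calculation gives a barrier of 14.8 kcal/mol in free energy (harmonic, 1 M) above the minimum at the reactant end of the path at PBE0-D3(BJ)/def2-TZVP//B3LYP-D3(BJ)/def2-SVP in the gas phase. The blind forecast of 17.5 kcal/mol for the barrier in free energy (harmonic, 1 M) above the minimum at the reactant end of the path at PBE0-D3(BJ)/def2-TZVP//B3LYP-D3(BJ)/def2-SVP in the gas phase lies 2.7 kcal/mol over the calculated value.

The other energy of the step is a reaction energy in free energy (harmonic, 1 M) between the minima at the two ends of the path at PBE0-D3(BJ)/def2-TZVP//B3LYP-D3(BJ)/def2-SVP in the gas phase that comes to 7.5 kcal/mol.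

The optimised transition state has a single imaginary frequency of 324i cm-1. Of the stretching of the two forming and breaking bonds in the imaginary mode, Si9-C2 makes up 46%.

Bond lengths come next. For the forming bond the computed structures have Si9-C2 measuring 1.95 Å at the product end of the path and Si9-C2 measuring 2.15 Å at the transition state. The forecast of 2.22 Å for Si9-C2 is 0.07 Å longer than the calculated value and counts as a hit.

For the breaking bond they have Si9-C7 measuring 1.93 Å at the reactant end of the path and Si9-C7 measuring 2.20 Å at the transition state. The forecast of 2.32 Å for Si9-C7 is 0.12 Å longer than the calculated value and counts as a hit.

The electronic side of the same structure can be read from two further quantities. By bond order is meant the Wiberg bond order in the IAO basis, by charge the IAO charge, at B3LYP-D3(BJ)/def2-SVP.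

The two bonds to silicon show a bond order of 0.42 for Si9-C2 at the transition state and a bond order of 0.37 for Si9-C7. The two ring bonds that end up double show a bond order of 1.42 for C7-C6 and a bond order of 1.52 for C4-C3. The two that end up single show a bond order of 1.24 for C2-C4 and a bond order of 1.38 for C3-C6.

For the silicon atom the calculation has Si9 with a charge of 0.65 e at the reactant end of the path beside Si9 with a charge of 0.71 e at the transition state. The carbon that silicon leaves appears as C7 with a charge of -0.35 e at the reactant end of the path beside C7 with a charge of -0.23 e at the transition state. The carbon that receives it appears as C2 with a charge of -0.06 e at the reactant end of the path beside C2 with a charge of -0.17 e at the transition state.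

The remaining question is how far the bonds have come. Si9-C2 has covered 56% of the way to its product bond order, and Si9-C7 has covered 57% of the way to its product bond order. On average the two forming and breaking bonds stand at 56% of their change in bond order, with a synchronicity of 0.99 at the transition state. Si9-C7 and Si9-C2 are about equally far along at the transition state. Along the path the bonds change in one stage.

As to its place between the two ends of the path, the blind forecast that the transition state would be late does not hold: the saddle point is central.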